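On the left of `CC(=O)OC[C:6](COC/[CH:1]=[CH:2]/[CH:9]=[CH2:8])=[CH2:5]>>CC(=O)OC[C@:6]12COC[C@@H:1]1[CH:2]=[CH:9][CH2:8][CH2:5]2`, C5 and C8 are plain methylene ends, C6 carries an acetoxymethyl group, and C1 carries the methylene of an ether link.

As drawn, from left to right, this step is an intramolecular Diels-Alder reaction.

The molecule on the left is a single open chain, an ether with an acetate ester at one end. Its diene is the run of four carbons C1, C2, C9 and C8, with double bonds at C1-C2 and C8-C9, and the C1-C2 double bond is drawn trans. The other double bond of the chain is C5-C6, with both of its substituents on C6. Three atoms link C6 to C1: a methylene, the ether oxygen and a second methylene.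

The molecule on the right is bicyclic. A five-membered ring holds the ether oxygen, and a six-membered ring is all carbon: C1, C2, C9, C8, C5 and C6. Two new single bonds form, C1-C6 and C8-C5, and the two rings share C1-C6. C5-C6 drops to a single bond, C8-C9 drops to a single bond, and C2-C1 drops to a single bond. C9-C2 rises to a double bond, the one carbon-carbon double bond of the product. C6 is now a quaternary carbon and C1 keeps one hydrogen, and both are stereocentres as drawn. At the saddle point the ring fusion at C1-C6 is trans.

A reaction energy here is the product side's energy less the reactant side's, taken between the reactant and the product, each at its lowest located minimum; in this class one molecule becomes another; energies, geometries and harmonic frequencies alike come from B3LYP-D3(BJ)/def2-SVP, gas phase; 298.15 K, every species an ideal gas at 1 atm. This step has an electronic reaction energy of -31.1 kcal/mol; in free energy it stands at -24.9 kcal/mol: a correction of +6.2 kcal/mol. This correction is made of +2.4 kcal/mol in zero-point energy and thermal enthalpy and +3.8 kcal/mol in the entropy term. For the 14,077 computed steps of whatever class in which one molecule becomes another, the largest with 26 non-hydrogen atoms, the median of the corrections is 0.0 kcal/mol and four in five fall between -1.7 kcal/mol and +2.8 kcal/mol; for any such step of a class not counted here the electronic reaction energy stands as the estimate; margin 2.8 kcal/mol. In this one class 360 steps are counted: median correction +7.5 kcal/mol, four fifths of them between +6.3 kcal/mol and +9.1 kcal/mol; this step lies under that range. To estimate the reaction energy in free energy of a further step of this class, add 7.5 kcal/mol to its electronic reaction energy and allow 1.6 kcal/mol (how far that range reaches from its median); neither margin says how accurate a reaction energy is at this level: each measures the spread of the correction. This step by the coarser rule: -31.1 kcal/mol unchanged, against -24.9 kcal/mol from the calculation, a gap of 6.2 kcal/mol, outside that rule's margin of 2.8 kcal/mol. With the class's median instead, -31.1 kcal/mol plus 7.5 kcal/mol makes -23.6 kcal/mol, 1.3 kcal/mol away from the computed -24.9 kcal/mol, inside the class's margin of 1.6 kcal/mol; the nearer estimate is the class's; since the class's margin is the longer side of the class's range, a step beyond the end nearer the median can still lie inside that margin.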